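`C[N-:3][N+:7]#[C:4]C(F)(F)F.CO[C:8]#[C:2]C`

Student: How high is the barrier in this step, and how far have the new bonds come at its transition state?

Tutor: The forecaster pictured a linear dipole, with a negatively charged N3 at one end and an electrophilic C4 at the other. Let me set the two molecules in front of you before we follow that thought. The step drawn here, read from left to right, is a 1,3-dipolar cycloaddition of a nitrile imine to an alkyne. Partner A is `C[N-:3][N+:7]#[C:4]C(F)(F)F`, which bears N3, C4 and N7, and partner B is `C[C:2]#[C:8]OC`, which bears C2 and C8. In partner A, N3 carries a methyl group and C4 carries the trifluoromethyl group, with N7 between them. In partner B, C8 carries the methoxy group and C2 carries a methyl group, and these two carbons share the triple bond. C4-C2 and N3-C8 are the two bonds that form, and the product ring has five atoms: N3, N7, C4, C2 and C8.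

Now back to the forecaster, who had only these drawings to go on. It reasoned that the trifluoromethyl group would make C4 strongly electron-poor. It also reasoned that the methyl group would keep N3 the nucleophilic end. The methoxy group should donate into the triple bond, and that should make C2 the nucleophilic site and C8 the electrophilic one. The forecaster concluded that pairing C4 with C2 and N3 with C8 would match nucleophile to electrophile at both ends. Because donation from C2 into C4 should be the main interaction, the forecaster expected C4-C2 to be fairly short at the transition state. N3-C8 was expected to stay clearly longer and to close only as the ring formed. The forecaster argued that the partners were well matched, and that the linear dipole would need only slight bending toward the alkyne. The forecaster inferred its barrier from that match. It concluded that the transition state would be early, closer to the reactants than to the product, with both forming bonds still long and with little reorganisation of either partner.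

Now we can turn to the calculation and take one question at a time. Before any energy, one convention: energies are given in electronic energy at ωB97M-V/def2-TZVP//B3LYP-D3(BJ)/def2-SVP in the gas phase, unless something else is named, and a barrier is counted from the complex of the two partners. The saddle point of this step has a single imaginary frequency of 309i cm-1. The climb to it is a barrier in electronic energy above the complex of the two partners at ωB97M-V/def2-TZVP//B3LYP-D3(BJ)/def2-SVP in the gas phase that comes to 14.7 kcal/mol. The blind forecast of 9.0 kcal/mol for the barrier in electronic energy above the complex of the two partners at ωB97M-V/def2-TZVP//B3LYP-D3(BJ)/def2-SVP in the gas phase came out 5.7 kcal/mol too low. For the step as a whole, the calculation gives a -119.1 kcal/mol reaction energy in electronic energy between the minima at the two ends of the path at ωB97M-V/def2-TZVP//B3LYP-D3(BJ)/def2-SVP in the gas phase.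

Let us stay at the saddle point and look at its geometry, one forming bond at a time. The optimised structure has a C4-C2 distance of 2.24 Å at the transition state. The forecast of 2.20 Å for C4-C2 came out 0.04 Å too short, which counts as a hit. The same bond ends with a C4-C2 distance of 1.42 Å at the product end of the path. The other forming bond shows an N3-C8 distance of 2.84 Å at the transition state. The forecast of 2.55 Å for N3-C8 came out 0.29 Å too short. It ends with an N3-C8 distance of 1.37 Å at the product end of the path.

A look at the frontier orbitals comes next. The gap from the HOMO of partner A to the LUMO of partner B at B3LYP-D3(BJ)/def2-SVP, 8.5 eV, is larger than the gap from the HOMO of partner B to the LUMO of partner A at B3LYP-D3(BJ)/def2-SVP, 4.7 eV. To go on to electrons and bonds, we need to fix our terms: by bond order is meant the Wiberg bond order in the IAO basis, by charge the IAO charge, at B3LYP-D3(BJ)/def2-SVP. Between the partners, partner B has given up 0.13 e of charge at the transition state, and partner A has taken up 0.13 e of charge at the transition state. The two forming bonds stand at C4-C2 with a bond order of 0.26 at the transition state and N3-C8 with a bond order of 0.10. The three bonds already present in the partners stand at N7-N3 with a bond order of 1.53, C4-N7 with a bond order of 1.94 and C2-C8 with a bond order of 2.42.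

Now set those values against the product. C4-C2 has covered 20% of the way to its product bond order at the transition state, and N3-C8 has covered 9% of the way to its product bond order. The two forming bonds have made 14% of their change in bond order on average, with a synchronicity of 0.60 at the transition state. Of the stretching of the two forming bonds in the imaginary mode, C4-C2 makes up 83%. Along the path the bonds change in one stage, and along the path C4-C2 changes before N3-C8. On where the saddle point sits along the path, the blind forecast that the transition state would be early holds: the saddle point is early.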